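`C[C@:3]12C[C@H](C(F)(F)F)[C@H:6]([N:4]=[N:5]1)[N:2]=[N:7]2`

The bridgehead C3 carries a methyl group, and the bridgehead C6 carries a hydrogen. Three bridges join these two atoms: the double bond N4-N5, the double bond N7-N2, and a two-carbon bridge. The methylene group of that bridge stands on C3, and its other carbon, bearing the trifluoromethyl group, stands on C6. N5 and N7 are bound to C3, N4 and N2 to C6.

The step as drawn is `C[C@:3]12C[C@H](C(F)(F)F)[C@H:6]([N:4]=[N:5]1)[N:2]=[N:7]2>>C[C:3]1=[N:5][N:4]=[CH:6][C@@H](C(F)(F)F)C1.[N:2]#[N:7]`.

As drawn, from left to right, this step is a retro-Diels-Alder loss of dinitrogen from the bicyclic adduct of an azine and an alkene.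

Two bonds break, C3-N7 and N2-C6, and N7 with N2 leaves as `N#N`. In the six-membered ring that stays, C3-N5 rises to a double bond, C6-N4 rises to a double bond, and N4-N5 drops to a single bond.

The saddle point and the minima on both sides were optimised at B3LYP-D3(BJ)/def2-SVP, and every other level here is a single point on those geometries. How high is the barrier at the geometry's own level, and what is the reaction energy? Energies are given in electronic energy at B3LYP-D3(BJ)/def2-SVP in the gas phase, unless something else is named, and a barrier is counted from the reactant at its lowest located minimum. The calculation finds a barrier of 9.3 kcal/mol in electronic energy above the reactant at its lowest located minimum at B3LYP-D3(BJ)/def2-SVP in the gas phase. For the step as a whole it arrives at a -34.1 kcal/mol reaction energy in electronic energy between the separate, relaxed molecules of the two sides at B3LYP-D3(BJ)/def2-SVP in the gas phase.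

How far does the barrier differ at the other levels? What does B3LYP/6-31G(d) give? On the same geometries it yields a barrier of 9.0 kcal/mol in electronic energy above the reactant at its lowest located minimum at B3LYP/6-31G(d)//B3LYP-D3(BJ)/def2-SVP in the gas phase. For the two sides of the step it yields a -37.6 kcal/mol reaction energy in electronic energy between the separate, relaxed molecules of the two sides at B3LYP/6-31G(d)//B3LYP-D3(BJ)/def2-SVP in the gas phase. In electronic energy in the gas phase, the change from B3LYP-D3(BJ)/def2-SVP to B3LYP/6-31G(d)//B3LYP-D3(BJ)/def2-SVP moves the barrier, counted from the reactant at its lowest located minimum, by 0.3 kcal/mol, which counts as about the same.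

Now M06-2X/6-311+G(d,p): what stands at this saddle point there? Here the calculation reaches a barrier of 10.9 kcal/mol in electronic energy above the reactant at its lowest located minimum at M06-2X/6-311+G(d,p)//B3LYP-D3(BJ)/def2-SVP in the gas phase. The step as a whole comes with a -37.9 kcal/mol reaction energy in electronic energy between the separate, relaxed molecules of the two sides at M06-2X/6-311+G(d,p)//B3LYP-D3(BJ)/def2-SVP in the gas phase. In electronic energy in the gas phase, the change from B3LYP-D3(BJ)/def2-SVP to M06-2X/6-311+G(d,p)//B3LYP-D3(BJ)/def2-SVP raises the barrier, counted from the reactant at its lowest located minimum, by 1.6 kcal/mol.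

What does M06-2X/def2-TZVP give, with its other basis set? On the same geometries it comes to a barrier of 10.6 kcal/mol in electronic energy above the reactant at its lowest located minimum at M06-2X/def2-TZVP//B3LYP-D3(BJ)/def2-SVP in the gas phase. The step as a whole is assigned a -39.6 kcal/mol reaction energy in electronic energy between the separate, relaxed molecules of the two sides at M06-2X/def2-TZVP//B3LYP-D3(BJ)/def2-SVP in the gas phase. In electronic energy in the gas phase, the change from B3LYP-D3(BJ)/def2-SVP to M06-2X/def2-TZVP//B3LYP-D3(BJ)/def2-SVP raises the barrier, counted from the reactant at its lowest located minimum, by 1.4 kcal/mol.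

What does ωB97X-D/def2-SVP give, with the basis set of the geometry's own level? The saddle point there has a barrier of 13.5 kcal/mol in electronic energy above the reactant at its lowest located minimum at ωB97X-D/def2-SVP//B3LYP-D3(BJ)/def2-SVP in the gas phase. The step as a whole has a -33.1 kcal/mol reaction energy in electronic energy between the separate, relaxed molecules of the two sides at ωB97X-D/def2-SVP//B3LYP-D3(BJ)/def2-SVP in the gas phase. In electronic energy in the gas phase, the change from B3LYP-D3(BJ)/def2-SVP to ωB97X-D/def2-SVP//B3LYP-D3(BJ)/def2-SVP raises the barrier, counted from the reactant at its lowest located minimum, by 4.3 kcal/mol.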